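In `C[C:2]1=[CH:8][CH2:4][S:6](=O)(=O)[CH2:7][CH:9]=[C:3]1C(F)F` the sulfur S6 carries two oxygens and is bonded to two methylene carbons, C4 and C7. Next to C4 stands the ring carbon C8, which bears one hydrogen and is double-bonded to C2, the carbon with the methyl group. Next to C7 stands C9, which also bears one hydrogen and is double-bonded to C3, the carbon with the difluoromethyl group. A single bond joins C2 to C3. The ring has seven members, six carbons and one sulfur. The step as drawn is `C[C:2]1=[CH:8][CH2:4][S:6](=O)(=O)[CH2:7][CH:9]=[C:3]1C(F)F>>C/[C:2]([CH:8]=[CH2:4])=[C:3](\C(F)F)[CH:9]=[CH2:7].O=[S:6]=O`. The step drawn here, read from left to right, is a cheletropic loss of sulfur dioxide from a 2,7-dihydrothiepine 1,1-dioxide to a hexa-1,3,5-triene whose middle double bond is cis along the chain. In the triene that forms, the chain runs cis through the middle double bond, so the two other groups on that bond, one of them a methyl group, stand cis to each other; whether the bond is labelled E or Z depends only on the priority ranks of its groups. The two bonds that break are C4-S6 and C7-S6. S6 departs with both its oxygens as `O=S=O`, a separate molecule of three atoms. The other product is the open chain `[CH2:4]=[CH:8]/[C:2](C)=[C:3](\[CH:9]=[CH2:7])C(F)F`, whose six chain carbons run C4, C8, C2, C3, C9, C7. No two atoms of this chain are bonded on the product side that were unbonded in the ring; the change lies in which bonds are double. C4-C8 rises to a double bond, and C9-C7 rises to a double bond. C8-C2 drops to a single bond, and C3-C9 drops to a single bond. C2-C3 rises to a double bond. C4 and C7 become the two methylene ends of the chain. The comparison is of electronic energies in the gas phase; the two levels differ in how the energy is computed, not in the structures: the geometries are those of B3LYP-D3(BJ)/def2-SVP; by reaction energy is meant the difference between the separate, relaxed molecules of the two sides. At B3LYP/def2-SVP this step's reaction energy is 9.2 kcal/mol; at B3LYP-D3(BJ)/def2-SVP it is 18.0 kcal/mol: the reaction energy shifts by +8.8 kcal/mol. Over 137 counted steps of this class, the same change of level shifts the reaction energy by +8.9 kcal/mol in the median, by +8.4 kcal/mol to +9.9 kcal/mol in eight of ten; among those counted, this step lies inside that span. Given a further step of the class, the class's rule gives that step's reaction energy at B3LYP-D3(BJ)/def2-SVP as the one at B3LYP/def2-SVP plus 8.9 kcal/mol, give or take 1.0 kcal/mol, that span's farthest reach from its median; that margin is on the change of level alone. For this step the rule yields 9.2 kcal/mol plus 8.9 kcal/mol, that is 18.1 kcal/mol, where B3LYP-D3(BJ)/def2-SVP gives 18.0 kcal/mol; the two values lie 0.1 kcal/mol apart, inside the margin. B3LYP-D3(BJ)/def2-SVP puts this step's reaction energy too low: on the same geometries ωB97M-V/def2-TZVP gives +26.3 kcal/mol.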